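In `Fc1c(F)c(F)c(-c2cccc([C:6]3=[CH:1][C:4](=[O:10])[C:5](=[O:3])[O:2]3)c2)c(F)c1F>>Fc1c(F)c(F)c(-c2cccc([C:6]([CH:1]=[C:4]=[O:10])=[O:2])c2)c(F)c1F.[C-:5]#[O+:3]` the bonds that have to go are O2-C5 and C5-C4, and the drawn structures call for no bond between atoms that are unbonded in the reactant. The reactant `O=C1C=C(c2cccc(-c3c(F)c(F)c(F)c(F)c3F)c2)OC1=O` holds a five-membered ring of four carbons and one oxygen, with two neighbouring carbonyl groups in that ring. The products are `O=C=CC(=O)c1cccc(-c2c(F)c(F)c(F)c(F)c2F)c1` and `[C-]#[O+]`. The step drawn here, read from left to right, is a loss of carbon monoxide from a furan-2,3-dione to an alpha-oxoketene.

Take the ring atom by atom. O2 is the ring oxygen, bonded to C5 and C6. C5 is a carbonyl carbon: it carries O3 and is bonded to C4. C4 is also a carbonyl carbon: it carries O10 and is bonded to C1. C1 carries one hydrogen and is joined to C6 by the drawn ring double bond. C6 is bonded back to O2 and is the one ring carbon with a carbon substituent outside the ring. That substituent is a phenyl ring, and a pentafluorophenyl group stands on it meta to C6. The five fluorine atoms and both aromatic rings lie outside the list of changing bonds.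

Now read the change across the arrow. O2-C5 breaks and C5-C4 breaks, and C5 leaves with O3 as carbon monoxide. C5-O3 rises to a triple bond in that small molecule as drawn. O2-C6 rises to a double bond, and O2 becomes the oxygen of a ketone carbonyl on C6. C1-C6 drops to a single bond. C4-C1 rises to a double bond, and C4 is then bonded to C1 and to O10 by double bonds, which makes up the ketene end of the open chain. The bond between C4 and O10 is drawn double on both sides of the arrow, and the drawn structures show no change there. The hydrogen stays on C1 and the aryl group stays on C6. The open chain runs from the aryl group through C6 and C1 to C4, and the ring of the reactant appears in neither product.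

A bond's progress is the share made of its change in Wiberg bond order from end to end of the path; the energies, electronic, in the gas phase, at B3LYP-D3(BJ)/def2-SVP, count from the minimum at the reactant end of the path. This step's barrier is 28.0 kcal/mol and its reaction energy +18.7 kcal/mol. The saddle point in numbers: O2-C5 2.07 Å (bond order 0.25) and C5-C4 2.08 Å (bond order 0.36). The 158 steps of its class, computed alike, have a median of 69% for how far the two breaking bonds have come at the saddle point, and eight of ten lie between 65% and 74%; here it is 67% on the mean: this step lies inside that span. Halved at the median of their reaction energies, +18.8 kcal/mol, these steps show a median of 67% at the saddle points of the less uphill half and of 72% in the other half: in this class the bonds have come less far at the saddle points of the less uphill steps; this step is of the less uphill half. Beside two other classes computed alike, from the most downhill on, each with its median reaction energy and the median of how far the bonds have come at its saddle points: 57 steps of the kind a 1,3-dipolar cycloaddition of an azomethine imine to an alkyne: -58.7 kcal/mol, 24%; 657 steps of the kind a 1,3-dipolar cycloaddition of a diazo compound to an alkene: -23.3 kcal/mol, 34%; this step's own class, 158 steps: +18.8 kcal/mol, 69%. In 78 of every 100 steps of this step's class the bond that stands in O2-C5's place is further along at the saddle point than the one in C5-C4's, in 0 the other way round; in 22 the two are level or no call can be made; in this step O2-C5 is the further along. In this step's class the bonds have come within 5 points of the class's median in eight of ten or more of the steps: so much to allow for on a next step of the class; less far the less uphill that next step is. On the same geometries the more reliable ωB97M-V/def2-TZVP gives this step a reaction energy of +11.7 kcal/mol. At ωB97M-V/def2-TZVP the median reaction energy for this step's class would be about +12 kcal/mol in place of +18.8 kcal/mol. At ωB97M-V/def2-TZVP the median reaction energy for the 1,3-dipolar cycloaddition of a diazo compound to an alkene would be about -31 kcal/mol in place of -23.3 kcal/mol.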